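I start with the two molecules as drawn. `[CH:2]#[N+:8][O-:6]` is a chain of three atoms: C2 carries one hydrogen, N8 stands in the middle with the formal plus charge, and O6 is the end with the formal minus charge. `CO[C:7]1=[CH:1]C(=O)CCC1` is a six-membered ring with one double bond, between C7 and C1. C7 carries a methoxy group. C1 carries one hydrogen and stands next to the ring ketone. The two alkene carbons differ, so I have to ask which end of the chain goes to which carbon.

Two bonds form in either case. I write out both options. Path 1 joins C2 to C7 and O6 to C1. That gives `CO[C@:7]12[CH:2]=[N:8][O:6][C@H:1]1C(=O)CCC2`, with O6 on C1 beside the ketone and C2 on the methoxy carbon. Path 2 joins C2 to C1 and O6 to C7. That gives `CO[C@@:7]12CCCC(=O)[C@@H:1]1[CH:2]=[N:8][O:6]2`, where C7 carries two oxygens, the methoxy oxygen and O6. On both paths C7-C1 drops to a single bond, and C2-N8 drops from a triple to a double bond. A new five-membered ring closes, made of C1, C7, C2, N8 and O6. The six-membered ring stays. At each transition state the reacting atoms form a ring of five atoms.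

Before any number, I take up what a forecaster reasoned from the structures alone. The forecaster thought that the methoxy group would push electrons into the double bond. The forecaster reasoned that C7 would be the partially positive end of the alkene. It reasoned that C1 would carry the largest coefficient of the highest occupied orbital. It judged that C2 would be the electrophilic end of the dipole and that O6 would be the nucleophilic end. The forecaster reasoned that the matched pairing would be C2 with C1 and O6 with C7. It argued that the carbon bearing two oxygens would be stabilized by the neighbouring lone pairs. The other pairing would send C2 to C7, which the forecaster mistakenly called the carbon least willing to accept electron density; C7 is in fact the alkene carbon more willing to accept it and less willing to give it. The forecaster expected that path 2 would have the lower barrier. It guessed a size for the gap as well.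

Unless something else is named, an energy here is an electronic energy at ωB97M-V/def2-TZVP on geometries from B3LYP-D3(BJ)/def2-SVP in the gas phase, and a barrier is counted from the separated molecules. On the order of the two paths, the blind forecast that path 2 would have the lower barrier holds: the barrier in electronic energy above the separated molecules at ωB97M-V/def2-TZVP//B3LYP-D3(BJ)/def2-SVP in the gas phase on path 2, 14.3 kcal/mol, is lower than that on path 1, 23.8 kcal/mol. The blind forecast of 4.0 kcal/mol for the gap by which path 2 would lie below the other, both barriers taken in electronic energy above the separated molecules at ωB97M-V/def2-TZVP//B3LYP-D3(BJ)/def2-SVP in the gas phase, came out 5.5 kcal/mol too small.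

Next I walk to each saddle point. Bond orders are Wiberg bond orders in the IAO basis, at B3LYP-D3(BJ)/def2-SVP. The saddle point of path 1 shows C2-C7 at 2.04 Å and O6-C1 at 2.34 Å at the transition state of path 1. Of this pair, C2-C7 is further along than O6-C1 at the transition state of path 1. The saddle point of path 2 shows C2-C1 at 2.15 Å and O6-C7 at 2.50 Å at the transition state of path 2.

Now I set the two barriers side by side. The barrier in electronic energy above the separated molecules at ωB97M-V/def2-TZVP//B3LYP-D3(BJ)/def2-SVP in the gas phase of path 1 lies 9.5 kcal/mol above that of path 2. Path 2 is favoured over path 1, of the paths computed.

How far along does each saddle point stand? The mean share of their change in bond order that the two forming bonds have made at the transition state of path 2, 24%, is smaller than that at the transition state of path 1, 34%. The transition state is early in both paths. And the balance between the two forming bonds? The synchronicity at the transition state of path 2, 0.71, and that at the transition state of path 1, 0.75, are about the same.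

The products come next. The reaction energy in electronic energy between the separate, relaxed molecules of the two sides at ωB97M-V/def2-TZVP//B3LYP-D3(BJ)/def2-SVP in the gas phase on path 2, -44.4 kcal/mol, is lower than that on path 1, -32.6 kcal/mol. I return once to the barriers for a final pair of numbers: the barrier in electronic energy above the separated molecules at B3LYP-D3(BJ)/def2-SVP in the gas phase on path 2, 9.9 kcal/mol, is lower than that on path 1, 18.7 kcal/mol.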